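Notes to self on one rearrangement step. Start with what the forecaster had in front of it: the structures, the bonds that change, the level, the medium and the question. It had no number from the calculation: no energy, no length, no bond order and no charge.

The step as drawn is `COc1cccc([C:2]([S:6][CH2:9][CH:8]=[CH2:1])=[CH2:5])c1>>COc1cccc([C:2](=[S:6])[CH2:5][CH2:1][CH:8]=[CH2:9])c1`. As drawn, from left to right, this step is a Claisen-type [3,3]-sigmatropic rearrangement of an allyl vinyl or allyl aryl ether, sulfide or amine.

Reading the labels: S6 sits between C9 of the allyl chain and C2, and C2 carries the aryl ring with its methoxy group and the methylene end C5. The allyl chain runs C9, C8, C1, with a double bond between C8 and C1. C2 and C5 are joined by a double bond. The new bond C5-C1 forms and S6-C9 breaks. In the drawn product C2-S6 rises to a double bond and C9-C8 rises to a double bond, while C5-C2 drops to a single bond and C8-C1 drops to a single bond. The reacting atoms C1, C8, C9, S6, C2 and C5 form a ring of six atoms at the transition state, in the boat shape, roughly as in the boat form of cyclohexane.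

The forecaster reasoned about the barrier in two moves. The forecaster reasoned that a large and polarizable sulfur would give a long and weak bond to C9 that would stretch easily. Such a bond should hold the barrier down. The boat should push it back up, since the two ends of the chain would have to eclipse. The forecaster thought the aryl group and the allyl fragment would also come into closer contact in a boat than in a chair. For the geometry, sulfur's long bonds should put the S6-C9 distance at the transition state clearly beyond the C5-C1 contact. The boat was expected to stay somewhat tight at the carbon terminus. The forecaster judged bond breaking and bond making to be about equally advanced, and it expected only a modest release of energy. It concluded that the transition state would sit in the middle of the path.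

Now the calculation. On energies: unless something else is named, barriers are counted from the reactant at its lowest located minimum and given in electronic energy, in the gas phase, at ωB97M-V/def2-TZVP//B3LYP-D3(BJ)/def2-SVP. The climb comes out as a barrier of 32.2 kcal/mol at ωB97M-V/def2-TZVP//B3LYP-D3(BJ)/def2-SVP in the gas phase, in electronic energy, above the reactant at its lowest located minimum. The blind forecast of 33.0 kcal/mol for the barrier in electronic energy above the reactant at its lowest located minimum at ωB97M-V/def2-TZVP//B3LYP-D3(BJ)/def2-SVP in the gas phase turned out 0.8 kcal/mol too high, which counts as a hit. For the overall step the calculation has a -2.4 kcal/mol reaction energy at ωB97M-V/def2-TZVP//B3LYP-D3(BJ)/def2-SVP in the gas phase, in electronic energy, between the reactant and the product, each at its lowest located minimum.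

Geometry next. The breaking bond shows S6-C9 measuring 1.84 Å at the reactant end of the path and then S6-C9 measuring 2.41 Å at the transition state. The forecast of 2.45 Å for S6-C9 turned out 0.04 Å too long, which counts as a hit. The forming bond shows C5-C1 measuring 2.19 Å and then C5-C1 measuring 1.55 Å at the product end of the path. The blind forecast of 2.25 Å for C5-C1 at the transition state turned out 0.06 Å too long, which counts as a hit.

Now the electronic side of the saddle point. Bond orders are Wiberg bond orders in the IAO basis and charges are IAO charges, at B3LYP-D3(BJ)/def2-SVP. The bond that forms and the bond that breaks carry a bond order of 0.39 for C5-C1 at the transition state and a bond order of 0.42 for S6-C9. Around C2 the transition state has a bond order of 1.36 for C2-S6 and a bond order of 1.46 for C5-C2. Around C8 it has a bond order of 1.47 for C9-C8 and a bond order of 1.45 for C8-C1. At sulfur the path has a charge of 0.15 e on S6 at the reactant end of the path and then a charge of -0.07 e on S6 at the transition state. The pair at the methylene end is a charge of -0.33 e on C5 at the reactant end of the path and a charge of -0.25 e on C5 at the transition state.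

Last question: where on the path does the saddle point sit? Along the path the bonds change in one stage. C5-C1 stands at 40% of its change in bond order at the transition state, and S6-C9 stands at 57% of its change in bond order. On average the two forming and breaking bonds stand at 49% of their change in bond order. The blind forecast that the transition state would be central holds: the transition state is central.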